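`Cl[C:9]([CH:5]=[CH2:7])=[CH2:4].C[N:2]=[O:1]`

Two bonds have to be made here: C7-N2 forms at one end of the carbon chain and C4-O1 forms at the other. No bond breaks outright. C7-C5, C9-C4 and N2-O1 each drop to a single bond, and C5-C9 rises to a double bond, so three double bonds in the starting materials give way to one double bond in the product. The whole change, with the reacting atoms labelled, is `Cl[C:9]([CH:5]=[CH2:7])=[CH2:4].C[N:2]=[O:1]>>C[N:2]1[CH2:7][CH:5]=[C:9](Cl)[CH2:4][O:1]1`.

The four-carbon partner is the diene `C=CC(=C)Cl`, labelled `Cl[C:9]([CH:5]=[CH2:7])=[CH2:4]`. Its chain runs C4, C9, C5, C7. C4 and C7 are the two methylene ends, and each carries two hydrogens. C9 is an inner carbon and carries the chlorine, the one substituent on the chain. C5, the other inner carbon, carries a single hydrogen. The chlorine therefore stands one atom away from C4 and two atoms away from C7.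

The other partner is nitrosomethane, `CN=O`, labelled `C[N:2]=[O:1]`. Its nitrogen, N2, carries the methyl group and is double-bonded to O1, and O1 carries nothing else.

The product is `CN1CC=C(Cl)CO1`, labelled `C[N:2]1[CH2:7][CH:5]=[C:9](Cl)[CH2:4][O:1]1`, and it has a six-membered ring. Going round the ring, the atoms are O1, N2, C7, C5, C9 and C4, and then O1 again. Oxygen and nitrogen stand side by side. The methyl group stays on N2, which is now a ring nitrogen with O1 and C7 as its ring neighbours. The chlorine stays on C9, which is now one of the two carbons of the ring's only double bond, with C5 as the other. C4 and C7 are now ring methylene groups: C4 links C9 to the oxygen, and C7 links C5 to the nitrogen.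

A card of this reaction's class is counted over 54 reactions that we have computed ourselves, each with a path that joins its two ends; each is, as drawn, a hetero-Diels-Alder reaction of a diene with a heterodienophile; all of them are computed here along the path that takes the exo approach, form pairings other than those of a cyclopentadiene, a furan, butadiene or a 1-substituted open-chain diene with an aliphatic aldehyde, and have 7 to 10 non-hydrogen atoms in all. At ωB97M-V/def2-TZVP//B3LYP-D3(BJ)/def2-SVP in the gas phase, all energies are electronic; a barrier counts from the separated molecules. On the card the middle eight tenths of the barriers run from 19.9 kcal/mol to 29.4 kcal/mol, around a median of 22.3 kcal/mol. With each member left out in turn, the median of the others misses its barrier by 2.8 kcal/mol on the mean and comes within two kcal/mol for 52% of them. Left out in its turn, this reaction is given 22.3 kcal/mol. Calculated, the barrier is 22.3 kcal/mol. That lies inside the span of the card's middle eight tenths. The estimate came out exactly right, to the tenth; the card's mean error is 2.8 kcal/mol. At the saddle point, for C7-N2 eight of ten of the card's reactions have 1.74 Å to 2.08 Å, the card estimates 1.95 Å, and the calculation gives 1.93 Å; for C4-O1 eight of ten of the card's reactions have 2.00 Å to 2.30 Å, the card estimates 2.19 Å, and the calculation gives 2.30 Å. Judged by how far the bond changes have come, the transition state is early.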